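Question: how high is the barrier of the step `CC[C:6]1=[CH:9][CH:8]=[CH:2]C1.FC[CH:1]=[O:4]>>CC[C@:6]12C[C@H:2]([CH:8]=[CH:9]1)[C@H:1](CF)[O:4]2`, and how does that number depend on the kind of energy and the starting point of the count?

The ethyl group sits on C6, one end of the diene in the five-membered ring. C2, the other end of that diene, carries only a hydrogen, and a ring methylene links C2 back to C6. The partner is an aldehyde: C1 carries a hydrogen and the fluoromethyl group, and it is double-bonded to O4. The new bonds C2-C1 and C6-O4 form. C8-C9 rises to a double bond, while C2-C8, C9-C6 and C1-O4 each drop to a single bond. The reacting atoms form a ring of six atoms in an endo transition state.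

The step drawn here, read from left to right, is a hetero-Diels-Alder reaction of a diene with a heterodienophile.

The forecaster reasoned that the fluoromethyl group would pull density from the carbonyl carbon. It reasoned that the ethyl group on C6 would stabilise positive character there and bring the barrier down somewhat. The forecaster thought that a ring locked in its reactive shape would pay no conformational cost. The forecaster concluded that a carbonyl partner would still be sluggish because its strong pi bond would have to be given up. For the overall step, the forecaster reasoned that two pi bonds would be traded for two sigma bonds. It expected the strong carbonyl pi bond and the new bridged framework to keep the gain short of an all-carbon cycloaddition.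

Unless something else is named, barriers are counted from the separated molecules and given in electronic energy, in the gas phase, at ωB97M-V/def2-TZVP//B3LYP-D3(BJ)/def2-SVP. On this footing the calculation arrives at a barrier that comes to 13.4 kcal/mol in electronic energy above the separated molecules at ωB97M-V/def2-TZVP//B3LYP-D3(BJ)/def2-SVP in the gas phase. The blind forecast of 23.0 kcal/mol for the barrier in electronic energy above the separated molecules at ωB97M-V/def2-TZVP//B3LYP-D3(BJ)/def2-SVP in the gas phase turned out 9.6 kcal/mol too high.

The same saddle point carries other numbers. Zero-point energy is the vibrational energy that a molecule keeps even at absolute zero. With this term included, the step has a barrier that comes to 16.1 kcal/mol in electronic energy with zero-point energy above the separated molecules at ωB97M-V/def2-TZVP//B3LYP-D3(BJ)/def2-SVP in the gas phase. Next comes a barrier that comes to 15.1 kcal/mol in enthalpy above the separated molecules at ωB97M-V/def2-TZVP//B3LYP-D3(BJ)/def2-SVP in the gas phase. The free energy brings a barrier that comes to 29.3 kcal/mol in free energy (harmonic, 1 atm) above the separated molecules at ωB97M-V/def2-TZVP//B3LYP-D3(BJ)/def2-SVP in the gas phase. Treating the low modes by Grimme's scheme gives a barrier that comes to 29.7 kcal/mol in free energy (low modes after Grimme, 1 atm) above the separated molecules at ωB97M-V/def2-TZVP//B3LYP-D3(BJ)/def2-SVP in the gas phase. A change of standard state leads to a barrier that comes to 27.4 kcal/mol in free energy (harmonic, 1 M) above the separated molecules at ωB97M-V/def2-TZVP//B3LYP-D3(BJ)/def2-SVP in the gas phase. Both changes at once give a barrier that comes to 27.8 kcal/mol in free energy (low modes after Grimme, 1 M) above the separated molecules at ωB97M-V/def2-TZVP//B3LYP-D3(BJ)/def2-SVP in the gas phase.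

Every barrier so far starts from the separated molecules. The reactant end of the path is a complex of the two partners, and that minimum is a starting point of its own. From there the calculation reaches a barrier that comes to 18.9 kcal/mol in electronic energy above the complex of the two partners at ωB97M-V/def2-TZVP//B3LYP-D3(BJ)/def2-SVP in the gas phase. The free-energy count from that minimum stands at a barrier that comes to 23.3 kcal/mol in free energy (harmonic, 1 atm) above the complex of the two partners at ωB97M-V/def2-TZVP//B3LYP-D3(BJ)/def2-SVP in the gas phase. Counted from the complex of the two partners the barrier in electronic energy at B3LYP-D3(BJ)/def2-SVP in the gas phase is 7.8 kcal/mol higher than counted from the separated molecules. Keep basis-set superposition in mind: with a double-zeta basis, partners that sit close use each other's basis functions, so the complex and the saddle point both come out a few kcal/mol too low relative to the separated molecules.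

The step ends in the bicyclic product `CC[C@@]12C=C[C@@H](C1)[C@H](CF)O2`. The two sides show a reaction energy of -17.1 kcal/mol in electronic energy between the separate, relaxed molecules of the two sides at ωB97M-V/def2-TZVP//B3LYP-D3(BJ)/def2-SVP in the gas phase. The blind forecast of -17.0 kcal/mol for the reaction energy in electronic energy between the separate, relaxed molecules of the two sides at ωB97M-V/def2-TZVP//B3LYP-D3(BJ)/def2-SVP in the gas phase turned out 0.1 kcal/mol too high, which counts as a hit. The path has a reaction energy of -11.6 kcal/mol in electronic energy between the minima at the two ends of the path at ωB97M-V/def2-TZVP//B3LYP-D3(BJ)/def2-SVP in the gas phase. The geometry level gives a reaction energy of -7.0 kcal/mol in electronic energy between the minima at the two ends of the path at B3LYP-D3(BJ)/def2-SVP in the gas phase.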